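`O=[N+]([O-])c1ccc([C:7]([O:5][CH2:3][CH:8]=[CH2:6])=[S:4])cc1>>O=[N+]([O-])c1ccc([C:7](=[O:5])[S:4][CH2:6][CH:8]=[CH2:3])cc1`

`CC(C)[C:7]([O:5][CH2:3][CH:8]=[CH2:6])=[S:4]>>CC(C)[C:7](=[O:5])[S:4][CH2:6][CH:8]=[CH2:3]`

Read from left to right, both reactions drawn here are of one class: each is a [3,3] rearrangement of an O-allylic thiono compound to the S-allylic thiolo compound, drawn as one step.

One thing differs between these two structures: the group on C7, a 4-nitrophenyl group in the 4-nitrophenyl member and an isopropyl group in the isopropyl member. Every other atom is shared. Each starting molecule is a thiono compound with an allyl chain on oxygen: C7 carries a double bond to S4 and a single bond to O5, and O5 carries the chain C3, C8, C6, with the alkene between C8 and C6. In the 4-nitrophenyl member, C7 is bonded directly to a benzene ring with a nitro group on the opposite ring carbon. In the isopropyl member, C7 is bonded directly to a carbon that carries two methyl groups.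

Read along the drawing, S4, C7, O5, C3, C8 and C6 make a chain of six atoms. In both members, S4-C6 forms and O5-C3 breaks. C7-O5 rises to a double bond and S4-C7 drops to a single bond. C3-C8 rises to a double bond and C8-C6 drops to a single bond. The changed group sits on C7, an atom that neither gains nor loses a neighbour, directly next to S4, which gains a bond, and O5, which loses one. The product of each member is a thiolo compound, with the allyl chain on sulfur and a carbonyl at C7 that still bears the changed group.

Either member's barrier starts from the reactant at its lowest located minimum; both levels are asked on one set of geometries, optimised at B3LYP-D3(BJ)/def2-SVP; every barrier below is an electronic energy in the gas phase; two barriers that lie 1.0 kcal/mol or less apart count as too close to call. Each member's transition state is a chair; the boat paths are not compared here.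

At B3LYP-D3(BJ)/def2-SVP the calculation gives 27.6 kcal/mol for the 4-nitrophenyl member and 30.1 kcal/mol for the isopropyl member: the two lie 2.5 kcal/mol apart, and the 4-nitrophenyl member has the lower barrier.

For the 4-nitrophenyl member the barrier at ωB97M-V/def2-TZVP is 31.6 kcal/mol, for the isopropyl member it is 34.7 kcal/mol; between the two lies a gap of 3.1 kcal/mol, the 4-nitrophenyl member being the lower.

The barriers move by +4.0 kcal/mol for the 4-nitrophenyl member and by +4.6 kcal/mol for the isopropyl member between B3LYP-D3(BJ)/def2-SVP and ωB97M-V/def2-TZVP; the gap, the isopropyl member's barrier less the 4-nitrophenyl member's, goes from +2.5 kcal/mol to +3.1 kcal/mol: a move of 0.6 kcal/mol.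

With 143 pairs of 121 reactions of this class counted, 5.1 kcal/mol is the median size of a barrier's move and 0.4 kcal/mol that of a gap's; eight of ten gaps move by 0.8 kcal/mol or less; among the 79 pairs with a called gap at B3LYP-D3(BJ)/def2-SVP the order is the same at ωB97M-V/def2-TZVP for 68, the other way round for none and too close to call for 11; this pair is among those counted.

Turning to a further pair of the class, the gap at ωB97M-V/def2-TZVP is usually found within 0.8 kcal/mol of the gap at B3LYP-D3(BJ)/def2-SVP; the barriers themselves move at least twice as far: 5.1 kcal/mol in the median against 0.4 kcal/mol; none of these numbers says how accurate either level is.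

This pair's gap moves by 0.6 kcal/mol, within the 0.8 kcal/mol that eight of ten keep; the pair's order holds: the 4-nitrophenyl member has the lower barrier at B3LYP-D3(BJ)/def2-SVP and at ωB97M-V/def2-TZVP.

How often such an estimate holds was counted on some computed cases of the class; for further cases it may hold less often.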